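`C[N:3]1[CH:7]=[C:1](C2OCCO2)[C:8](=O)[C:5]1=[O:4]`

I start with what is drawn. N3 carries a methyl group. C7, next to it, carries one hydrogen. C1 carries a dioxolane ring. C8 and C5 are carbonyl carbons, side by side. C5 holds O4 and sits between N3 and C8. The core is a five-membered ring.

The reaction as drawn is `C[N:3]1[CH:7]=[C:1](C2OCCO2)[C:8](=O)[C:5]1=[O:4]>>C/[N:3]=[CH:7]/[C:1](C1OCCO1)=[C:8]=O.[C-:5]#[O+:4]`. The step drawn here, read from left to right, is a loss of carbon monoxide from a pyrrole-2,3-dione to an imidoylketene.

Two bonds break: N3-C5 and C5-C8. That frees C5 with O4. N3-C7 rises to a double bond. C8-C1 rises to a double bond. C1-C7 drops to a single bond. C5-O4 rises to a triple bond.

Now the expectations from these structures. The forecaster reasoned that C5-C8 would be the weak link between two carbonyl carbons. It reasoned that the push of the C1-C7 double bond into C8 would assist that cleavage. The forecaster thought that the nitrogen lone pair would reinforce N3-C5 as an amide bond. C5-C8 should therefore break ahead of N3-C5. The forecaster pictured a single saddle with two stages in the path. It reasoned that the main cost would be a carbon-carbon bond breaking in a ring still largely intact. The gains should arrive mostly after the saddle. That should place the transition state late. The same cost should make the barrier high, and the forecaster guessed a figure for it.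

I need energies now. Energies are given in electronic energy at B3LYP-D3(BJ)/def2-SVP in the gas phase and a barrier is counted from the minimum at the reactant end of the path, unless something else is named. The bond orders are of Wiberg's kind, in the IAO basis.

I watch N3-C5 and C5-C8 along the path. Once 51% of the stretch of the path in which the bonds change lies behind, the electronic energy at B3LYP-D3(BJ)/def2-SVP in the gas phase has come to 44.6 kcal/mol above the minimum at the reactant end of the path; N3-C5 measures 2.05 Å (bond order 0.35), C5-C8 measures 2.16 Å (0.32).

Where is the transition state? The transition state lies at 54% of the stretch of the path in which the bonds change.

How high is the saddle? For its height the calculation gives a 43.3 kcal/mol barrier above the minimum at the reactant end of the path, in electronic energy at ωB97M-V/def2-TZVP//B3LYP-D3(BJ)/def2-SVP in the gas phase. Beside it stands a 44.6 kcal/mol barrier above the minimum at the reactant end of the path, in electronic energy at B3LYP-D3(BJ)/def2-SVP in the gas phase. The blind forecast of 45.0 kcal/mol for the barrier in electronic energy above the minimum at the reactant end of the path at B3LYP-D3(BJ)/def2-SVP in the gas phase was 0.4 kcal/mol too high, which counts as a hit.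

On position, the blind forecast that the transition state would be late holds: the two breaking bonds have made 70% of their change in bond order at the transition state, on average: by that measure (under 40% early, over 60% late) it is late; where it lies on the way, in per cent of the stretch, is another measure.

I take each breaking bond on its own. N3-C5 is half changed at 36% of the stretch of the path in which the bonds change. C5-C8 is half changed at 43% of that stretch. As to the sequence of N3-C5 and C5-C8, the blind forecast that C5-C8 would change before N3-C5 along the path is one that these half-change points lean against: they put N3-C5 ahead, though the lead is not wide enough on every measure for a firm call.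

Now the shape of the profile. The forecast that the path would run in two stages does not hold: the path has a single stage.

On the other side of the saddle I look again at N3-C5 and C5-C8. Once 75% of the stretch of the path in which the bonds change lies behind, the electronic energy at B3LYP-D3(BJ)/def2-SVP in the gas phase has come to 42.8 kcal/mol above the minimum at the reactant end of the path; N3-C5 measures 2.33 Å (bond order 0.17), C5-C8 measures 2.48 Å (0.11).

At 75% of that stretch the path is not yet at its end: the energy there lies 8.1 kcal/mol above the minimum at the product end of the path. The calculation gives a 34.7 kcal/mol reaction energy between the minima at the two ends of the path, in electronic energy at B3LYP-D3(BJ)/def2-SVP in the gas phase. This step's reaction energy is better taken from ωB97M-V/def2-TZVP, which on the same geometries gives +26.0 kcal/mol.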